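Study notes on one step, read from the drawn structures onward.

Start with what sits where. In `C/[N:7]=[N+:4](/C)[O-:8]` the reacting atoms run N7, N4, O8. N7 carries a methyl group and is double-bonded to N4. N4 carries the other methyl group, bears the formal positive charge and is bonded to O8, which bears the formal negative charge and carries no other group. In `CO[CH:6]=[CH2:5]` the reacting atoms are C6 and C5, joined by a double bond. C6 carries the methoxy group and one hydrogen; C5 is the methylene end.

Now the product, `CO[C@H:6]1[N:7](C)[N:4](C)[O:8][CH2:5]1`. N7 is bonded to C6 and O8 to C5, so the carbon with the methoxy group ends up on nitrogen and the methylene end on oxygen. Two bonds form, N7-C6 and O8-C5, and a ring of five atoms closes: C6, N7, N4, O8, C5. The methyl groups stay on N7 and N4, and the methoxy group stays on C6. N7-N4 drops to a single bond, and C6-C5 drops to a single bond. The formal charges on N4 and O8 are gone in the product. No bond is lost as drawn.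

What is open? Where along the path does the transition state lie? How high is it? Does the path run in one stage or more? Do N7-C6 and O8-C5 change together, or one after the other?

Conventions for what comes: barriers are counted from the complex of the two partners; unless something else is named they are given in electronic energy, in the gas phase, at B3LYP-D3(BJ)/def2-SVP. The bond orders are of Wiberg's kind, in the IAO basis.

The calculated transition state is the exo one, and at it the reacting atoms form a ring of five. The things to watch along the path are the two gaps, N7-C6 and O8-C5, each with its bond order. Reading from the reactant end, 26% into the stretch of the path in which the bonds change, the electronic energy at B3LYP-D3(BJ)/def2-SVP in the gas phase stands at 24.6 kcal/mol above the complex of the two partners; N7-C6 is 2.39 Å long (bond order 0.15), O8-C5 is 2.18 Å long (0.18).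

Next to look at is the top of the path: its place, then its height. The transition state lies at 51% of the stretch of the path in which the bonds change, and judged by how far the bond changes have come, the transition state is central. For the height, the calculation gives a 32.4 kcal/mol barrier in electronic energy above the complex of the two partners at B3LYP-D3(BJ)/def2-SVP in the gas phase. The same saddle carries a 35.6 kcal/mol barrier in electronic energy above the complex of the two partners at ωB97M-V/def2-TZVP//B3LYP-D3(BJ)/def2-SVP in the gas phase.

How many stages are there? The path runs in one stage.

And the two new bonds, together or in sequence? At the transition state, O8-C5 and N7-C6 are about equally far along. Bond by bond along the whole stretch, N7-C6 reaches half of its change at 55% of the stretch of the path in which the bonds change, and O8-C5 reaches half of its change at 52% of that stretch.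

The remaining thing to look at is the product side of the saddle, where the same two gaps are again the ones to read, now with the ring of C6, N7, N4, O8 and C5 in mind. Toward the product end, 75% into the stretch of the path in which the bonds change, the electronic energy at B3LYP-D3(BJ)/def2-SVP in the gas phase stands at 21.5 kcal/mol above the complex of the two partners; N7-C6 is 1.89 Å long (bond order 0.69), O8-C5 is 1.67 Å long (0.80).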